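What can be taken from the drawing alone, before any energy is admitted? The step as drawn is `CC(C)[C@H:6]1[CH:8]=[CH:1][CH2:11][CH:2]=[CH:3]1>>CC(C)[c:6]1[cH:8][cH:1][cH:11][cH:2][cH:3]1.[H][H]`. The ring of the reactant has six members. C6 carries the isopropyl group and the hydrogen H6. C11 stands opposite C6 in the ring and carries two hydrogens, one of them H11, and no other group. The neighbours of C6 are C8 and C3, the neighbours of C11 are C1 and C2, and each of these four carbons belongs to a ring double bond. As drawn, from left to right, this step is a loss of dihydrogen from a cyclohexa-1,4-diene to an arene. The new bond H6-H11 forms, while H6-C6 and C11-H11 break.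

What remains open? How high is the barrier, and which of its possible values is meant by the word? Does the figure change with the kind of energy, and does it change with the level of theory? Where does the step end?

A barrier means nothing until its terms are fixed. Barriers are counted from the reactant at its lowest located minimum; unless something else is named they are given in electronic energy, in the gas phase, at ωB97M-V/def2-TZVP//B3LYP-D3(BJ)/def2-SVP. On those terms the calculation arrives at a barrier of 48.5 kcal/mol in electronic energy above the reactant at its lowest located minimum at ωB97M-V/def2-TZVP//B3LYP-D3(BJ)/def2-SVP in the gas phase.

That is bare electronic energy. What does zero-point energy do to it? The same saddle point now stands at a barrier of 43.6 kcal/mol in electronic energy with zero-point energy above the reactant at its lowest located minimum at ωB97M-V/def2-TZVP//B3LYP-D3(BJ)/def2-SVP in the gas phase. The geometry's own level can be checked as well: going from electronic energy to electronic energy with zero-point energy at B3LYP-D3(BJ)/def2-SVP in the gas phase lowers the barrier, counted from the reactant at its lowest located minimum, by 4.9 kcal/mol.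

Enthalpy is the next kind to ask about, and here the computed value is a barrier of 43.2 kcal/mol in enthalpy above the reactant at its lowest located minimum at ωB97M-V/def2-TZVP//B3LYP-D3(BJ)/def2-SVP in the gas phase. And free energy? The saddle point then lies at a barrier of 44.3 kcal/mol in free energy (harmonic, 1 atm) above the reactant at its lowest located minimum at ωB97M-V/def2-TZVP//B3LYP-D3(BJ)/def2-SVP in the gas phase. For the geometry's own level, going from electronic energy to free energy (harmonic, 1 atm) at B3LYP-D3(BJ)/def2-SVP in the gas phase lowers the barrier, counted from the reactant at its lowest located minimum, by 4.2 kcal/mol.

Does the handling of soft vibrations alter this? The treatment of low modes after Grimme gives each vibration an entropy between that of a harmonic oscillator and that of a free rotor, the closer to the rotor the softer the vibration, while zero-point energy and enthalpy stay harmonic. With that treatment the calculation has a barrier of 44.1 kcal/mol in free energy (low modes after Grimme, 1 atm) above the reactant at its lowest located minimum at ωB97M-V/def2-TZVP//B3LYP-D3(BJ)/def2-SVP in the gas phase.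

What of the standard state? The two free energies become a barrier of 44.3 kcal/mol in free energy (harmonic, 1 M) above the reactant at its lowest located minimum at ωB97M-V/def2-TZVP//B3LYP-D3(BJ)/def2-SVP in the gas phase and a barrier of 44.1 kcal/mol in free energy (low modes after Grimme, 1 M) above the reactant at its lowest located minimum at ωB97M-V/def2-TZVP//B3LYP-D3(BJ)/def2-SVP in the gas phase.

One doubt remains, the level of theory. The geometries stay fixed while the level is varied. Here, on the geometries optimised at B3LYP-D3(BJ)/def2-SVP, the saddle point's and those of the minima on both sides, the barrier in electronic energy above the reactant at its lowest located minimum in the gas phase comes to 45.3 kcal/mol at B3LYP-D3(BJ)/def2-SVP, 49.2 kcal/mol at M06-2X/6-311+G(d,p), 50.3 kcal/mol at ωB97X-D/6-311+G(d,p), 50.2 kcal/mol at ωB97X-D/def2-TZVP and 48.5 kcal/mol at ωB97M-V/def2-TZVP. Each can be set against the geometry's own level. For the first, in electronic energy in the gas phase, the change from B3LYP-D3(BJ)/def2-SVP to M06-2X/6-311+G(d,p)//B3LYP-D3(BJ)/def2-SVP raises the barrier, counted from the reactant at its lowest located minimum, by 4.0 kcal/mol. For the second, in electronic energy in the gas phase, the change from B3LYP-D3(BJ)/def2-SVP to ωB97X-D/6-311+G(d,p)//B3LYP-D3(BJ)/def2-SVP raises the barrier, counted from the reactant at its lowest located minimum, by 5.1 kcal/mol. For the third, in electronic energy in the gas phase, the change from B3LYP-D3(BJ)/def2-SVP to ωB97X-D/def2-TZVP//B3LYP-D3(BJ)/def2-SVP raises the barrier, counted from the reactant at its lowest located minimum, by 4.9 kcal/mol.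

Where, then, does the step lead?

The step has a reaction energy of -4.3 kcal/mol in electronic energy between the minima at the two ends of the path at B3LYP-D3(BJ)/def2-SVP in the gas phase.

The step shows a reaction energy of -1.6 kcal/mol in electronic energy between the minima at the two ends of the path at ωB97M-V/def2-TZVP//B3LYP-D3(BJ)/def2-SVP in the gas phase.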